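Student: How does the isocyanide `[C-:9]#[N+:1][CH2:2]C(=O)N(C)C` turn into the nitrile `CN(C)C(=O)CC#N`, and what happens to the atoms on the way?

Tutor: Begin with the bonds. C2-C9 forms and C2-N1 breaks; nothing else in the connectivity is touched. To see where these atoms sit, look at the labelled reaction: `CN(C)C(=O)[CH2:2][N+:1]#[C-:9]>>CN(C)C(=O)[CH2:2][C:9]#[N:1]`. C2 is the methylene carbon next to the carbonyl of the dimethylamide group. In the reactant it is bonded to N1, which carries the formal positive charge, and N1 is triply bonded to the terminal carbon C9, which carries the formal negative charge. In the product the two-atom unit has turned round: C2 now holds C9, and N1 is the free end of the cyano group, with no formal charges left. The dimethylamide group is drawn the same on both sides.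

That leaves several things open, and the drawing answers none of them. Does the methylene carbon pass from N1 to C9 in one go, or does the path halt somewhere in between? Where along the exchange does the highest point lie? How high is it?

We need a yardstick for the bonds, and here the bond orders are of Wiberg's kind, in the IAO basis and the charges are IAO charges. We also need a convention for the energies: unless something else is named, an energy here is an electronic energy at B3LYP-D3(BJ)/def2-SVP in the gas phase, and a barrier is counted from the minimum at the reactant end of the path.

On the shape of the journey, the path runs in one stage. Now walk along it from the reactant end and keep your eye on the triangle made by C2, N1 and C9. Look at the two distances from C2 and at what each bond is worth: at 26% of the stretch of the path in which the bonds change the electronic energy at B3LYP-D3(BJ)/def2-SVP in the gas phase is 34.8 kcal/mol above the minimum at the reactant end of the path, with C2-C9 at 2.06 Å (bond order 0.20), C2-N1 at 1.62 Å (0.76).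

Next, ask where the top is. In the calculation the transition state comes at 53% of the stretch of the path in which the bonds change, and judged by how far the bond changes have come, the transition state is central. Take the triangle again at that place: at 53% of the stretch of the path in which the bonds change the electronic energy at B3LYP-D3(BJ)/def2-SVP in the gas phase is 43.1 kcal/mol above the minimum at the reactant end of the path, with C2-C9 at 1.82 Å (bond order 0.51), C2-N1 at 1.82 Å (0.48). For each of the two bonds you can also ask where its own midpoint lies: C2-N1 is half changed at 50% of the stretch of the path in which the bonds change, and C2-C9 is half changed at 55% of that stretch.

How high is the top, then? Along this path the computed structure at the saddle point corresponds to a barrier in electronic energy above the minimum at the reactant end of the path at B3LYP-D3(BJ)/def2-SVP in the gas phase that comes to 43.1 kcal/mol. A second energy evaluation on the same geometries yields a barrier in electronic energy above the minimum at the reactant end of the path at ωB97M-V/def2-TZVP//B3LYP-D3(BJ)/def2-SVP in the gas phase that comes to 38.0 kcal/mol.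

Finally, go on beyond the top toward the nitrile and look once again at how C2 stands to its two partners near the end of the exchange, where at 97% of the stretch of the path in which the bonds change the electronic energy at B3LYP-D3(BJ)/def2-SVP in the gas phase is 19.5 kcal/mol above the minimum at the reactant end of the path, with C2-C9 at 1.54 Å (bond order 0.97), C2-N1 at 2.23 Å (0.06).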